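`CCCC[C@@H]1C[C:7](=[O:2])c2cc(OC)ccc2N1.[MnH:1]<-1<-2(<-[C-]#[O+])(<-[NH:6](CC[P]2(C)C)CC[P:3]1(C)C)<-[C-]#[O+]`

Both sides of this step keep the ligands on Mn1 and the ring frame of the ketone, with its butyl and methoxy groups. You asked how much it costs to send H1 from the metal to the ketone, and the drawing comes first: `CCCC[C@@H]1C[C:7](=[O:2])c2cc(OC)ccc2N1.[MnH:1]<-1<-2(<-[C-]#[O+])(<-[NH:6](CC[P]2(C)C)CC[P:3]1(C)C)<-[C-]#[O+]>>CCCC[C@@H]1C[C@H:7]([O-:2])c2cc(OC)ccc2N1.[Mn+:1]<-1<-2(<-[C-]#[O+])(<-[P](CC[NH:6]1CC[P:3]2(C)C)(C)C)<-[C-]#[O+]`. The drawing shows a hydride transfer from manganese to a carbonyl carbon, which gives an ion pair. In the drawing C7-H1 forms, and Mn1-H1 breaks. At the start Mn1 carries two carbon monoxide ligands and an amine pincer with two dimethylphosphino arms. Mn1 also carries H1, and N6 carries H6. Now look at the partner: C7 carries O2 and joins a benzene ring, and that ring also bears the methoxy group and the ring nitrogen. At the start the two drawn molecules form one complex. Read the other side of the drawing for charge: O2 carries a negative one and Mn1 a positive one. OrbMol v2 (a neural network potential) supplied coordinates and energies. The complex was computed as a singlet at all three points.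

The forecaster saw the structures, the type of step, the method and a remark on the start, but no number. The forecaster judged H1 a fairly good hydride donor, pushed by the phosphine arms and the amine and only partly tempered by the carbon monoxide ligands. It reasoned that the path would be outer-sphere, with H6 holding O2 as charge built there while H1 moved to C7. It judged the ketone a poor acceptor, as the ring nitrogen feeds electrons through the benzene ring into the carbonyl, the methoxy group adds some richness, conjugation is lost on reduction and C7 is somewhat hindered, and it set the barrier above that of a simple ketone. It reasoned that a bare alkoxide against a cationic metal with an empty site would cost dearly with nothing around the pair, and that the hydrogen bond from H6 and the attraction of the ions would recover much of that cost while leaving the step uphill. It expected a late saddle point lying only a little above the ion pair, with C7-H1 substantially formed and Mn1-H1 well stretched.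

Take the transition state first, then the energies. At the saddle point C7-H1 measures 1.60 Å. On C7-H1 at the saddle point the forecaster offered 1.42 Å, which is 0.18 Å too short. At the saddle point Mn1-H1 reads 1.70 Å. For Mn1-H1 at the saddle the guess came to 1.85 Å, 0.15 Å too long. At the transition state O2···H6 comes to 1.96 Å, and N6-H6 is 1.03 Å in the transition structure. O2-C7 is 1.25 Å in the transition structure, and at the saddle point Mn1-N6 reads 2.15 Å. Mn1-P3 stands at 2.28 Å in the transition structure, and the angle Mn1-H1-C7 measures 145° at the saddle point. No bond lengths are given for the start and the end, as too few were checked. At the end H6 is still on N6 and holds O2, and the two ions lie together as a pair. The drawing leaves it out, but at the end H1 is still held by Mn1 as well.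

OrbMol v2 aims to copy ωB97M-V/def2-TZVPD; a small network trained at that level on similar steps corrected its electronic energies. Now to your question. The zero is the starting form, in gas-phase electronic energy. The answer is that the step has an 8.5 kcal/mol barrier. Only one starting conformer and arrangement of the partners was followed. On the barrier the forecaster said 17.5 kcal/mol, which is 9.0 kcal/mol too high. Counted from the start, the final form is 5.8 kcal/mol higher, and the ion pair has a return barrier of 2.7 kcal/mol. The guess for end minus start, 13.0 kcal/mol, proved 7.2 kcal/mol too high. One barrier of the step, forward or back, is near the method's error. Electronic energies include no zero-point energy, and a hydrogen moves in this step. Only this one step of the cycle was computed.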